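Problem. Consider the rearrangement `[H]/N=[C:3](\[C:4](N)=[CH:5]/N)[CH2:1]C>>C[CH2:1][CH:5](N)[C:4](N)=[C:3]=N`, in which the ethyl group changes its point of attachment on a three-carbon chain. How high is the barrier, and is the transition state nearer to one side or central? On the convention of the answer: the level is B3LYP-D3/TZVP in the gas phase and the energies are given in electronic energy, unless something else is named; a barrier is counted from the reactant as the data set optimised it on its own. Bond orders and charges are ours, at B3LYP-D3(BJ)/def2-SVP on the geometries of the RGD1 data set; the energies are that set's own, at B3LYP-D3/TZVP; the set assigned the saddle point to this reaction with a trained classifier, and it reports no path followed from it at a DFT level.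

Solution. What has to be known at the beginning is which bonds change, and the drawn structures tell that. In the reactant `[H]/N=[C:3]([CH2:1]C)\[C:4](N)=[CH:5]/N` the methylene carbon C1 of the ethyl group is bonded to the imine carbon C3. C3 is bonded to C4, which bears an amino group, and C4 is double-bonded to C5, which bears the other amino group and one hydrogen. In the product `C[CH2:1][CH:5](N)[C:4](N)=[C:3]=N` C1 is bonded to C5. So C1-C5 forms and C1-C3 breaks. C4-C5 drops to a single bond, and C4-C3 rises to a double bond, so that C3 holds two cumulated double bonds in the product. The reacting atoms C1, C3, C4 and C5 make a ring of four at the saddle point.

What would one expect from this alone? The forecaster reasoned that a saturated carbon has no lone pair and no pi system with which to bridge the two chain ends, so that both partial bonds should be long and weak. It thought that the amino groups would feed electron density into the chain and let the migrating ethyl group take on some cationic character, and it expected this to bring the barrier down without making it low. It also judged that the cumulated product would offer little thermodynamic pull. For the distances the forecaster argued that C1 would leave the imine carbon reluctantly and reach the amino-bearing terminus late, so the forming contact should be the longer of the two.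

How long are the two partial bonds? For the saddle point the calculation gives 2.31 Å for C1-C5 and 2.14 Å for C1-C3 at the transition state. On the forming bond: the forecast of 2.25 Å for C1-C5 came out 0.06 Å too short, which counts as a hit. On the breaking bond: the forecast of 2.15 Å for C1-C3 came out 0.01 Å too long, which counts as a hit.

Distances say nothing yet about how much bonding remains, and for that a definition is needed: charges are IAO charges and bond orders are Wiberg bond orders in the IAO basis, at B3LYP-D3(BJ)/def2-SVP on the data set's geometries. The calculation gives C1-C5 with a bond order of 0.35 at the transition state and C1-C3 with a bond order of 0.42. Along the chain it finds C4-C3 with a bond order of 1.48 and C4-C5 with a bond order of 1.12. What does the migrating carbon carry? The calculation puts a charge of -0.36 e on C1, beside a charge of 0.12 e on C3 and a charge of 0.06 e on C5.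

Where does the saddle point stand between the two sides? On the share of change: on average the two forming and breaking bonds stand at 47% of their change in bond order. By that measure the transition state is central.

How high, then, is the climb? The calculation gives a 90.3 kcal/mol barrier in electronic energy at B3LYP-D3/TZVP in the gas phase (above the reactant as the data set optimised it on its own). On the barrier: the blind forecast of 52.0 kcal/mol for the barrier in electronic energy at B3LYP-D3/TZVP in the gas phase (above the reactant as the data set optimised it on its own) came out 38.3 kcal/mol too low. What does the product side contribute? The calculation gives a reaction energy in electronic energy at B3LYP-D3/TZVP in the gas phase (between the molecules of the two sides, each as the data set optimised it on its own) that comes to 23.0 kcal/mol. For the way back it gives a 67.3 kcal/mol reverse barrier in electronic energy at B3LYP-D3/TZVP in the gas phase (above the product as the data set optimised it on its own).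

Answer: a barrier of 90.3 kcal/mol in electronic energy at B3LYP-D3/TZVP in the gas phase (above the reactant as the data set optimised it on its own); a central transition state.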